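Let us put the step on the board: `COC(=O)O[C:3]1=[CH:7][C@H:5](C)[S:6](=O)(=O)[CH2:8]1>>COC(=O)O[C:3](/[CH:7]=[CH:5]\C)=[CH2:8].O=[S:6]=O`. We read the left side atom by atom. The ring has five atoms: C3, C7, C5, S6 and C8. S6 carries two oxo oxygens and stands between C5 and C8. C5 bears a methyl group, C8 is a methylene, and C3, joined to C7 by the ring double bond, bears the oxygen of a methyl carbonate group. On the right, S6 has left with its two oxygens, and an open chain remains with C8 as a methylene end. Reading across, C5-S6 and C8-S6 break, C5-C7 and C3-C8 each rise to a double bond, and C7-C3 drops to a single bond. The step drawn here, read from left to right, is a cheletropic loss of sulfur dioxide from a 3-sulfolene to a diene.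

We have the saddle point and the minima on both sides as optimised at B3LYP-D3(BJ)/def2-SVP. Two further levels, M06-2X/6-31G(d) and ωB97X-D/def2-TZVP, enter as single points on those geometries. How high is the barrier at the geometry's own level? What do the two further levels give for this same saddle point? And what do all three give for the reaction energy?

Barriers are counted from the reactant at its lowest located minimum; unless something else is named they are given in electronic energy, in the gas phase, at B3LYP-D3(BJ)/def2-SVP. For this saddle point, the calculation gives a barrier in electronic energy above the reactant at its lowest located minimum at B3LYP-D3(BJ)/def2-SVP in the gas phase that comes to 22.9 kcal/mol. The first set of single points yields a barrier in electronic energy above the reactant at its lowest located minimum at M06-2X/6-31G(d)//B3LYP-D3(BJ)/def2-SVP in the gas phase that comes to 33.7 kcal/mol. The second set brings a barrier in electronic energy above the reactant at its lowest located minimum at ωB97X-D/def2-TZVP//B3LYP-D3(BJ)/def2-SVP in the gas phase that comes to 37.0 kcal/mol.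

Now we set the two sides of the step against each other, the reactant on one side, the diene and sulfur dioxide on the other. The geometry's own level has a reaction energy of 8.7 kcal/mol in electronic energy between the separate, relaxed molecules of the two sides at B3LYP-D3(BJ)/def2-SVP in the gas phase. The first set of single points yields a reaction energy of 16.6 kcal/mol in electronic energy between the separate, relaxed molecules of the two sides at M06-2X/6-31G(d)//B3LYP-D3(BJ)/def2-SVP in the gas phase. The second set brings a reaction energy of 17.5 kcal/mol in electronic energy between the separate, relaxed molecules of the two sides at ωB97X-D/def2-TZVP//B3LYP-D3(BJ)/def2-SVP in the gas phase.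

What separates each barrier from the value at the geometry's own level? We take the levels in the same order. Going from B3LYP-D3(BJ)/def2-SVP to M06-2X/6-31G(d)//B3LYP-D3(BJ)/def2-SVP, in electronic energy in the gas phase, raises the barrier, counted from the reactant at its lowest located minimum, by 10.9 kcal/mol. Turning to the remaining level, going from B3LYP-D3(BJ)/def2-SVP to ωB97X-D/def2-TZVP//B3LYP-D3(BJ)/def2-SVP, in electronic energy in the gas phase, raises the barrier, counted from the reactant at its lowest located minimum, by 14.1 kcal/mol.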